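In the step `[CH2:7]=[S+:8][O-:5].C/[CH:3]=[CH:6]\c1cccc([N+](=O)[O-])c1>>C[C@H:3]1[O:5][S:8][CH2:7][C@H:6]1c1cccc([N+](=O)[O-])c1`, the alkene carbon C3 carries a methyl group and its partner C6 carries an aromatic ring with a nitro group meta to the point of attachment. On the other molecule, C7 is a methylene end bonded to S8, and S8 carries O5, with a positive formal charge on S8 and a negative one on O5. The step drawn here, read from left to right, is a 1,3-dipolar cycloaddition of a sulfine (a thiocarbonyl oxide) to an alkene. Two bonds form, C7-C6 and O5-C3. C7-S8 drops to a single bond, and C6-C3 drops to a single bond. The product holds a ring of five atoms, with the methyl group on C3 and the aromatic ring on C6.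

At the saddle point, the reacting atoms form a ring of five atoms, and the arrangement is endo, with methyl as the reference group on the alkene. This saddle point and the minima on both sides were optimised at B3LYP-D3(BJ)/def2-SVP, and every other level discussed here is a single point on those geometries. How high is the barrier, and how far does the number differ from one level to the next?

What follows is electronic energy at B3LYP-D3(BJ)/def2-SVP in the gas phase wherever nothing else is named, with each barrier counted from the separated molecules. The calculation finds a barrier of 8.4 kcal/mol in electronic energy above the separated molecules at B3LYP-D3(BJ)/def2-SVP in the gas phase. The step as a whole comes with a reaction energy of -46.4 kcal/mol in electronic energy between the separate, relaxed molecules of the two sides at B3LYP-D3(BJ)/def2-SVP in the gas phase.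

The opening single point keeps the functional of the geometry and takes another basis set, which gives a barrier of 9.1 kcal/mol in electronic energy above the separated molecules at B3LYP-D3(BJ)/6-31G(d)//B3LYP-D3(BJ)/def2-SVP in the gas phase. For the overall step, it gives a reaction energy of -45.7 kcal/mol in electronic energy between the separate, relaxed molecules of the two sides at B3LYP-D3(BJ)/6-31G(d)//B3LYP-D3(BJ)/def2-SVP in the gas phase. Going from B3LYP-D3(BJ)/def2-SVP to B3LYP-D3(BJ)/6-31G(d)//B3LYP-D3(BJ)/def2-SVP, in electronic energy in the gas phase, moves the barrier, counted from the separated molecules, by 0.7 kcal/mol, which counts as about the same.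

The next single point takes a new functional on the basis set of the geometry, and the result is a barrier of 8.3 kcal/mol in electronic energy above the separated molecules at PBE0-D3(BJ)/def2-SVP//B3LYP-D3(BJ)/def2-SVP in the gas phase. Beside it stands a reaction energy of -53.8 kcal/mol in electronic energy between the separate, relaxed molecules of the two sides at PBE0-D3(BJ)/def2-SVP//B3LYP-D3(BJ)/def2-SVP in the gas phase. Going from B3LYP-D3(BJ)/def2-SVP to PBE0-D3(BJ)/def2-SVP//B3LYP-D3(BJ)/def2-SVP, in electronic energy in the gas phase, moves the barrier, counted from the separated molecules, by 0.2 kcal/mol, which counts as about the same.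

That functional, paired with a third basis set, yields a barrier of 15.9 kcal/mol in electronic energy above the separated molecules at PBE0-D3(BJ)/def2-TZVP//B3LYP-D3(BJ)/def2-SVP in the gas phase. The overall step then carries a reaction energy of -37.7 kcal/mol in electronic energy between the separate, relaxed molecules of the two sides at PBE0-D3(BJ)/def2-TZVP//B3LYP-D3(BJ)/def2-SVP in the gas phase. Going from B3LYP-D3(BJ)/def2-SVP to PBE0-D3(BJ)/def2-TZVP//B3LYP-D3(BJ)/def2-SVP, in electronic energy in the gas phase, raises the barrier, counted from the separated molecules, by 7.5 kcal/mol.

A further functional, back on the basis set of the geometry, gives a barrier of 13.8 kcal/mol in electronic energy above the separated molecules at ωB97X-D/def2-SVP//B3LYP-D3(BJ)/def2-SVP in the gas phase. Its figure for the overall step is a reaction energy of -52.0 kcal/mol in electronic energy between the separate, relaxed molecules of the two sides at ωB97X-D/def2-SVP//B3LYP-D3(BJ)/def2-SVP in the gas phase. Going from B3LYP-D3(BJ)/def2-SVP to ωB97X-D/def2-SVP//B3LYP-D3(BJ)/def2-SVP, in electronic energy in the gas phase, raises the barrier, counted from the separated molecules, by 5.4 kcal/mol.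

The remaining single point pairs one more functional with the basis set of the single point before last, and it gives a barrier of 19.5 kcal/mol in electronic energy above the separated molecules at M06-2X/def2-TZVP//B3LYP-D3(BJ)/def2-SVP in the gas phase. For the overall step, the calculation has a reaction energy of -38.9 kcal/mol in electronic energy between the separate, relaxed molecules of the two sides at M06-2X/def2-TZVP//B3LYP-D3(BJ)/def2-SVP in the gas phase. Going from B3LYP-D3(BJ)/def2-SVP to M06-2X/def2-TZVP//B3LYP-D3(BJ)/def2-SVP, in electronic energy in the gas phase, raises the barrier, counted from the separated molecules, by 11.1 kcal/mol.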